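What did the forecaster make of the structures at first sight? The forecaster pictured a carbon substituent shifting from one carbon to its neighbour's neighbour, with a proton handed from one oxygen to another in the same event.

What do the drawn structures themselves say? The reactant is `NC([CH:3]=[O:8])[C:1](O)([OH:2])[CH2:5]O` and the product is `NC([CH:3]([OH:8])[CH2:5]O)[C:1](O)=[O:2]`. C1 bears two hydroxyl groups and the hydroxymethyl carbon C5, and C3 is the aldehyde carbon. Between reactant and product, C5-C1 breaks and C3-C5 forms. O2-H2 breaks and O8-H2 forms. C1-O2 rises to a double bond, and C3-O8 drops to a single bond. The reacting atoms make a ring of six atoms at the saddle point.

How high did the forecaster think the barrier would be? The forecaster reasoned that the migrating carbon would have to bridge its old and its new partner with both carbon-carbon bonds partial. It reasoned that a neutral carbon shift with no charged group to push it should demand much distortion, and it expected the barrier to reflect that cost.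

Where did it place the saddle point? The forecaster thought that the product should be much the more stable side, so that the saddle point should not be pushed toward the product. The forecaster held that the geometric reorganisation would weigh against this, and it guessed a central transition state.

What lengths did it guess? The forecaster expected the breaking carbon-carbon bond to be stretched but still within bridging reach of C1. The forecaster thought that the six-atom arrangement should be comfortable for the proton. It expected the proton to sit between the two oxygens, with its old bond to oxygen lengthened.

What geometry does the calculation give? The saddle point has C3-C5 at 2.22 Å and O8-H2 at 1.60 Å and C5-C1 at 2.31 Å and O2-H2 at 1.03 Å at the transition state.

How far has each bond come? Here by bond order is meant the Wiberg bond order in the IAO basis, by charge the IAO charge, at B3LYP-D3(BJ)/def2-SVP on the data set's geometries. For the carbon-carbon pair, C5-C1 stands at 70% of its change in bond order at the transition state, and C3-C5 stands at 38% of its change in bond order. For the proton, O2-H2 stands at 19% of its change in bond order, and O8-H2 stands at 17% of its change in bond order. Over all four, the four forming and breaking bonds have made 36% of their change in bond order on average. The calculation also gives a synchronicity of 0.67 at the transition state.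

Where does the charge sit? The calculation puts -0.26 e on C5 at the transition state and 0.52 e on C1.

What are the energies? A convention is needed before any of them: unless something else is named, an energy here is an electronic energy at B3LYP-D3/TZVP in the gas phase, and a barrier is counted from the reactant as the data set optimised it on its own. The energies are the RGD1 data set's own, at B3LYP-D3/TZVP; the set assigned the saddle point to this reaction with a trained classifier and reports no path followed from it at a DFT level; bond orders and charges are ours, at B3LYP-D3(BJ)/def2-SVP on the data set's geometries. The calculation gives a 57.9 kcal/mol barrier in electronic energy at B3LYP-D3/TZVP in the gas phase (above the reactant as the data set optimised it on its own). For the two sides it gives a reaction energy of -15.8 kcal/mol in electronic energy at B3LYP-D3/TZVP in the gas phase (between the molecules of the two sides, each as the data set optimised it on its own). The way back has a reverse barrier of 73.7 kcal/mol in electronic energy at B3LYP-D3/TZVP in the gas phase (above the product as the data set optimised it on its own).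

What became of the guesses? On the height, the blind forecast of 36.0 kcal/mol for the barrier in electronic energy at B3LYP-D3/TZVP in the gas phase (above the reactant as the data set optimised it on its own) came out 21.9 kcal/mol too low. On the position, the blind forecast that the transition state would be central does not hold: this is an early transition state. On the breaking carbon-carbon bond, the blind forecast of 2.05 Å for C5-C1 at the transition state came out 0.26 Å too short. On the proton's old bond, the forecast of 1.15 Å for O2-H2 came out 0.12 Å too long, which counts as a hit.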